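Two bonds have to be broken in `COC(=O)[C@:9]12[C@H](C)[C@@H](C(F)(F)F)[C@H:6]([CH:5]=[CH:4]1)[O:2][C:7]2=O>>COC(=O)[C:9]1=[CH:4][CH:5]=[CH:6][C@H](C(F)(F)F)[C@H]1C.O=[C:7]=[O:2]`: C9-C7 and C6-O2. As drawn, from left to right, this step is a retro-Diels-Alder loss of carbon dioxide from the bicyclic adduct of a 2-pyrone and an alkene.

The reactant `COC(=O)[C@:9]12[CH:4]=[CH:5][C@H:6]([O:2][C:7]1=O)[C@H](C(F)(F)F)[C@H]2C` is a bicyclic lactone with C9 and C6 as its bridgeheads. Three bridges of two atoms each run between these bridgeheads. The first consists of C4 and C5, joined by the one ring double bond of the molecule. The second is the lactone unit, C7 and O2, in which C7 also carries a carbonyl oxygen. The third consists of two saturated carbons, one bearing a methyl group and the other a trifluoromethyl group.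

The two atoms that lose a bond to the lactone unit differ in what they carry. C9 is quaternary: its four bonds go to C4, to C7, to the carbon with the methyl group and to the carbonyl carbon of a methyl ester group. C6 carries one hydrogen, and its other three bonds go to C5, to O2 and to the carbon with the trifluoromethyl group. The methyl group therefore stands next to C9, the trifluoromethyl group next to C6. C4 and C5 each carry one hydrogen.

When C9-C7 and C6-O2 break, C7 and O2 leave as carbon dioxide, `O=[C:7]=[O:2]`, and O2-C7 rises to a double bond. In the ring that remains, C9-C4 rises to a double bond, C5-C6 rises to a double bond, and C4-C5 drops to a single bond. The product `COC(=O)[C:9]1=[CH:4][CH:5]=[CH:6][C@H](C(F)(F)F)[C@H]1C` is a cyclohexadiene whose two double bonds are joined through C4-C5. The methyl ester group stays on C9, which is now a carbon of the double bond C9-C4. C6 keeps its hydrogen and is now a carbon of the double bond C5-C6. The carbons with the methyl and trifluoromethyl groups keep their substituents and link C9 to C6 as the saturated part of the new ring. That ring has six carbons, all of them taken over from the reactant.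

How far a bond has come means the share that it has made of its change in Wiberg bond order between the path's two ends; energies are electronic, at B3LYP-D3(BJ)/def2-SVP, in the gas phase, counted from the minimum at the reactant end of the path. The barrier comes to 31.3 kcal/mol, the reaction energy to -15.7 kcal/mol. At the saddle point C9-C7 measures 1.90 Å (bond order 0.50) and C6-O2 measures 2.08 Å (bond order 0.31). There the two breaking bonds have come 56% of their way on the mean; in its class, 246 steps computed alike, the median is 54% and eight of ten lie between 53% and 55%: this step lies at the upper edge of that span, within a point of its end. Cut in two at their median reaction energy, -9.5 kcal/mol, these steps stand so: the more downhill half has its saddle points at a median of 54%, the other half at 54%: within a point of each other: in this class the two halves do not part; this step is of the more downhill half. From class to class: of the 167 classes computed alike, the third whose median reaction energies are the most downhill (-107.9 kcal/mol to -35.0 kcal/mol) has its classes' saddle points at a median of 26%, the middle third 39%, the third at the uphill end (-7.8 kcal/mol to +38.4 kcal/mol) 51%; this step's class, at -9.5 kcal/mol, is of the middle third; for related steps textbooks know this direction, the more downhill the earlier the saddle point, as the Hammond postulate. Over the steps of this step's class the bond in C9-C7's place is the further along at the saddle point in 0 of every 100, the one in C6-O2's place in 100; in 0 the two are level or no call can be made; in this step C6-O2 is the further along. In this step's class the bonds have come within one point of the class's median in eight of ten or more of the steps: so much to allow for on a next step of the class. With the geometries unchanged, a better level, ωB97M-V/def2-TZVP, gives this step a barrier of 38.7 kcal/mol and a reaction energy of -11.6 kcal/mol.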